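I read the drawing before anything else: `c1n2ccccc2nc1C[N:8]1C[C@@H]2[C@@H](COc3ccccc3)[C@@H]2C1.C[CH2:9][Br:4]>>C[CH2:9][N@+:8]1(Cc2cn3ccccc3n2)C[C@@H]2[C@@H](COc3ccccc3)[C@@H]2C1.[Br-:4]`. The substrate has a five-membered ring fused to a three-membered ring. A phenoxymethyl group stands on the three-membered ring. N8 is a ring atom. It carries three carbons: two ring methylene groups and a third methylene that bears a fused two-ring heterocycle. N8 has no hydrogen. Now the other molecule. C9 is a methylene group bonded to a methyl group and to Br4. As drawn, the step is a displacement of halide from an alkyl halide by a tertiary amine.

I write down what changes. N8-C9 forms. C9-Br4 breaks. I count one bond made and one bond lost. In the product, N8 carries four carbons and a formal positive charge, and Br4 stands alone as an anion.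

Now my questions. How long are these two bonds at the saddle point? How straight is the line through N8, C9 and Br4 there? How far has each bond changed? Which molecule gives charge, and which takes it? How high is the barrier?

I begin with the bond that has to break. The calculation gives C9-Br4 of length 1.96 Å at the path's start. Now the saddle point. The computed structure has lengths of 2.01 Å for N8-C9 and 2.48 Å for C9-Br4 at the saddle. For comparison, I note N8-C9 at 1.51 Å at the end of the path. Next, the line through the three atoms. I read an angle N8-C9-Br4 of 161° at the transition state.

Lengths alone are not enough for me. I want a measure of the bonds themselves: GFN2-xTB yielded charges and Wiberg bond orders. How far has each bond changed? I find an N8-C9 bond order of 0.32 in the transition state and a C9-Br4 bond order of 0.56. That leaves the charge. Which molecule gives it? Here the substrate has given up charge at the saddle point, and the bromoethane has taken up charge at the saddle point.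

One question remains, the height of the step. The energies and geometries were obtained with OrbMol v2, which is a neural network potential. I fix the convention now: gas-phase electronic energy is meant, counted from the separated molecules, unless noted. For this step I arrive at a barrier that comes to 21.6 kcal/mol. The barrier belongs to one initial conformer. The potential approximates ωB97M-V with def2-TZVPD.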